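`n1(-c2ccccc2)nc2cccnc2[c:1]1[NH:3][C:2]([c:6]1c(F)cc(C(F)(F)F)c(-c2nn(C)cc2)c1)=[O:4]`

The amide carbon C2 carries O4 and is bonded to C6 of a benzene ring; that ring has a fluorine on the carbon beside C6, a trifluoromethyl group opposite C6, and a methylpyrazole further round. The amide nitrogen N3 carries H3 and C1, and C1 belongs to a pyrazole fused to a pyridine, with a phenyl on the ring nitrogen bonded to C1. Here is the whole molecule: `n1(-c2ccccc2)nc2cccnc2[c:1]1[NH:3][C:2]([c:6]1c(F)cc(C(F)(F)F)c(-c2nn(C)cc2)c1)=[O:4]`. The motion is a rotation around the bond from carbon to nitrogen of an N-aryl amide. The moving part is C2-N3, the bond between the carbonyl carbon and the amide nitrogen. The neural network potential OrbMol v2 supplied the coordinates and energies.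

The forecaster began with the lone pair on N3, which delocalised into the carbonyl and gave C2-N3 partial double-bond character, and took the loss of that overlap on twisting as the main cost. The electron-poor fused ring on N3 competed for the lone pair and the aryl group at C6 conjugated with the carbonyl, even if the ortho fluorine turned that ring a little, and both features were judged to bring the cost below that of a plain secondary amide. Pushing the other way, H3 was thought to point away from O4 and to touch the ortho fluorine and the pyridine nitrogen weakly, holding the amide and the fused ring in a single plane. Those contacts were taken to be lost at the saddle point, which added to the barrier over that of a simple anilide. Crowding from the phenyl on the neighbouring ring nitrogen was thought to unsettle the start a little, but only in a minor way. The forecaster then settled on the saddle point that best avoided repulsion between the nitrogen lone pair and O4, with N3 pyramidal and the resonance gone. The axis was expected to stretch toward a single-bond value, yet to stay a little shorter than in an alkyl amide, with an aryl group on the nitrogen and a trigonal carbon at C2.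

The scale is gas-phase electronic energy, from the starting minimum, if nothing else is said. The calculation found a saddle point 16.0 kcal/mol above the start in electronic energy and gave 15.5 kcal/mol as the free energy of activation at 298 K (low modes after Grimme). The barrier is that of a single initial conformer. For the barrier in electronic energy the guess, 16.0 kcal/mol, equals what was computed. The end minus the start is 0.7 kcal/mol in electronic energy, too little to call one the lower. In free energy at 298 K the end lies at 0.4 kcal/mol against the start. The potential aims to copy ωB97M-V with def2-TZVPD.

Now follow the atoms on N3. At the outset C1 stands on the side of O4, and at the finish H3 does. At the outset the dihedral angle O4-C2-N3-H3 is about -175°, at the top 65°, at the finish about 0°. At the top the dihedral angle O4-C2-N3-C1 comes to -65°; it is about -10° at the outset and about -165° at the finish. At the top both groups on N3 lean toward O4, one on each face of the carbonyl plane. The angle sum at N3 moves from 358° through about 340° at the top to 359°. C2-N3 is 1.37 Å at the outset, 1.45 Å at the top and 1.38 Å at the finish. The guess for the axis at the saddle point, 1.43 Å, was 0.02 Å too short. C2-C6 moves from 1.51 Å at the outset to 1.49 Å at the top and to 1.50 Å at the finish. C2-O4 is 1.21 Å at the outset, 1.20 Å at the top and 1.21 Å at the finish. C6-C2 turns as well on the way, and the group joined through N3-C1 turns as well. Just one of the two ways over the top was calculated.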